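In `CO[C:9]([O:7][C@@H:2](C1CCC1)[CH:8]=[CH2:3])=[CH2:1]` the stereocentre C2 carries three groups besides its hydrogen: a cyclobutyl ring, the vinyl group made of C8 and the terminal methylene C3, and the oxygen O7. O7 in turn is bonded to C9, which bears a methoxy group and a double bond to the terminal methylene C1. The chain C1, C9, O7, C2, C8, C3 thus links two double bonds through three single bonds, with a methylene carbon at each end. The product `CO[C:9](=[O:7])[CH2:1][CH2:3]/[CH:8]=[CH:2]/C1CCC1` is a methyl ester whose chain ends in a disubstituted alkene next to the cyclobutyl ring. Reading one structure against the other gives the bond changes. C1-C3 forms between the two methylene ends. O7-C2 breaks. C9-O7 rises to a double bond and becomes the ester carbonyl, while C1-C9 drops to a single bond. C2-C8 rises to a double bond, and C8-C3 drops to a single bond. The methoxy group and the cyclobutyl ring keep all their bonds. At the saddle point the reacting atoms form a ring of six atoms, and the optimised structure has it as a chair. The saddle point and the minima on both sides of it were optimised at B3LYP-D3(BJ)/def2-SVP in the gas phase; every other level enters as a single point on those structures. How high is the barrier of this rearrangement at the level of the geometries? What does each further level give for the same step, for the barrier and for the reaction energy, and which way does each shift go? A convention is needed for the energies: barriers are counted from the reactant at its lowest located minimum; unless something else is named they are given in electronic energy, in the gas phase, at B3LYP-D3(BJ)/def2-SVP. For the climb to the chair the calculation finds a barrier of 18.8 kcal/mol in electronic energy above the reactant at its lowest located minimum at B3LYP-D3(BJ)/def2-SVP in the gas phase. The ester lies at a reaction energy of -34.6 kcal/mol in electronic energy between the separate, relaxed molecules of the two sides at B3LYP-D3(BJ)/def2-SVP in the gas phase. The remaining levels are taken in alphabetical order of their names. With the next level the step has a barrier of 24.3 kcal/mol in electronic energy above the reactant at its lowest located minimum at M06-2X/6-31G(d)//B3LYP-D3(BJ)/def2-SVP in the gas phase. Against the starting level, in electronic energy in the gas phase, the change from B3LYP-D3(BJ)/def2-SVP to M06-2X/6-31G(d)//B3LYP-D3(BJ)/def2-SVP raises the barrier, counted from the reactant at its lowest located minimum, by 5.6 kcal/mol. Its value for the whole step is a reaction energy of -34.2 kcal/mol in electronic energy between the separate, relaxed molecules of the two sides at M06-2X/6-31G(d)//B3LYP-D3(BJ)/def2-SVP in the gas phase. The third level, which brings its own basis set, yields a barrier of 19.7 kcal/mol in electronic energy above the reactant at its lowest located minimum at PBE0-D3(BJ)/def2-TZVP//B3LYP-D3(BJ)/def2-SVP in the gas phase. Here, in electronic energy in the gas phase, the change from B3LYP-D3(BJ)/def2-SVP to PBE0-D3(BJ)/def2-TZVP//B3LYP-D3(BJ)/def2-SVP moves the barrier, counted from the reactant at its lowest located minimum, by 0.9 kcal/mol, which counts as about the same. The step as a whole comes out as a reaction energy of -36.9 kcal/mol in electronic energy between the separate, relaxed molecules of the two sides at PBE0-D3(BJ)/def2-TZVP//B3LYP-D3(BJ)/def2-SVP in the gas phase. The fourth level returns a barrier of 25.0 kcal/mol in electronic energy above the reactant at its lowest located minimum at ωB97X-D/def2-SVP//B3LYP-D3(BJ)/def2-SVP in the gas phase. For the two sides it gives a reaction energy of -36.3 kcal/mol in electronic energy between the separate, relaxed molecules of the two sides at ωB97X-D/def2-SVP//B3LYP-D3(BJ)/def2-SVP in the gas phase. As for the shift, in electronic energy in the gas phase, the change from B3LYP-D3(BJ)/def2-SVP to ωB97X-D/def2-SVP//B3LYP-D3(BJ)/def2-SVP raises the barrier, counted from the reactant at its lowest located minimum, by 6.2 kcal/mol.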